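The question is what stands at the reacting atoms of the step `CC[C:3]#[N+:4][N-:8]C.COC[N:1]=[CH2:6]>>CC[C:3]1=[N:4][N:8](C)[CH2:6][N:1]1COC`, and which bonds differ between its two sides.

The step drawn here, read from left to right, is a 1,3-dipolar cycloaddition of a nitrile imine to an imine.

On the left stand two molecules. The nitrile imine `CC[C:3]#[N+:4][N-:8]C` offers a chain of three reacting atoms, C3, N4 and N8. C3 carries an ethyl group and N8 carries a methyl group, and the formal charges are plus on N4 and minus on N8. C3-N4 is drawn as a triple bond. The imine `[CH2:6]=[N:1]COC` offers the other two reacting atoms: N1, which carries a methoxymethyl group, and C6, a methylene end with two hydrogens. N1-C6 is drawn as a double bond.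

On the right stands one molecule, `CC[C:3]1=[N:4][N:8](C)[CH2:6][N:1]1COC`, a ring of five atoms, three of them nitrogen and two of them carbon. Two bonds are new. C3-N1 forms between the carbon bearing the ethyl group and the imine nitrogen, and N8-C6 forms between the nitrogen bearing the methyl group and the methylene carbon. N1-C6 drops to a single bond, and C3-N4 is drawn as a double bond on this side. No pair of atoms bonded on the left is unbonded on the right. The formal charges on N4 and N8 are gone from the drawing, and the product is drawn uncharged.

Energies, geometries and harmonic frequencies alike come from B3LYP-D3(BJ)/def2-SVP, gas phase; both reaction energies are taken between the separate, relaxed molecules of the two sides, the reactant side's energy being taken off the product side's; in this class two molecules become one. In electronic energy the reaction energy is -65.6 kcal/mol, with zero-point energy -60.2 kcal/mol: this step's correction comes to +5.4 kcal/mol. The correction is a change in zero-point energy, the energy that every vibration keeps even at absolute zero: where two molecules join, part of their translation and rotation turns into new vibrations, which add to the product side's zero-point energy. Across all classes, over 22,029 computed steps in which two molecules become one (none larger than 28 non-hydrogen atoms), the median correction is +4.5 kcal/mol, four in five from +3.4 kcal/mol to +5.6 kcal/mol; for a step whose class is not counted, that gives: electronic reaction energy plus 4.5 kcal/mol, margin 1.1 kcal/mol. That count is mostly of cycloadditions, though, and a whole class of any kind can lie outside its margin. Within the class, over 49 counted steps, the correction has its median at +5.3 kcal/mol; +4.6 kcal/mol to +6.3 kcal/mol holds four of five; this step's own correction lies inside that range. The class's rule gives a further step's reaction energy with zero-point energy as its electronic reaction energy plus 5.3 kcal/mol, give or take 1.0 kcal/mol (how far that range reaches from its median); both margins are on the correction between the two kinds of energy, neither on the level's own error. On this step the coarser rule gives -61.1 kcal/mol against -60.2 kcal/mol computed: 0.9 kcal/mol apart, inside the coarser rule's margin of 1.1 kcal/mol. The class's rule yields -65.6 kcal/mol plus 5.3 kcal/mol, that is -60.3 kcal/mol, and leaves 0.1 kcal/mol to the computed -60.2 kcal/mol: inside the class's margin of 1.0 kcal/mol; the nearer estimate is the class's.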